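The forecaster saw the two structures and the bonds that change, and no number of any calculation: no energy, no length, no bond order. The reaction as drawn is `CO[CH:2]=[C:7]=O.CC(C)(C)OC[CH:9]=[O:3]>>CO[C@@H:2]1[C:7](=O)[O:3][C@H:9]1COC(C)(C)C`. The step drawn here, read from left to right, is a [2+2] cycloaddition of a ketene with a carbonyl compound to a beta-lactone. Partner A is `CO[CH:2]=[C:7]=O`, which bears C2 and C7, and partner B is `CC(C)(C)OC[CH:9]=[O:3]`, which bears O3 and C9.

Start with the drawing. C2 carries the methoxy group and a hydrogen, and it is double-bonded to C7, the central ketene carbon, which keeps its own oxygen. C9 is the aldehyde carbon. It carries a hydrogen and a methylene group bearing the tert-butoxy group, and it is double-bonded to O3. In the product, C2-C9 and C7-O3 are new bonds, and C2-C7 and C9-O3 each drop to a single bond. The product holds a four-membered ring, with the methoxy group and the tert-butoxymethyl group on neighbouring ring carbons. O3 is now the ring oxygen, and the oxygen on C7 stays as the carbonyl oxygen of the lactone. All of that can be read straight from the page. The drawing cannot tell how long each new bond is at the transition state, how far each has got there, or how high the climb is. Those are the questions the forecaster took up.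

The forecaster reasoned that C7 would be a hard electrophile and that the aldehyde oxygen would be the best nucleophile present. It thought that the bond from O3 to C7 would therefore be well on at the transition state, while the bond from C2 to C9 would trail far behind. The forecaster pictured the ring closing only beyond the transition state, as the two fragments would rotate into the shape the product needs. The forecaster argued that the methoxy group on C2 would feed electron density into the ketene and make C2 a better nucleophile. That should shift a little bonding toward C2-C9, so the carbon-carbon distance should be less extreme than in a bare ketene, though it should stay the longer of the two. The forecaster judged that the aldehyde oxygen would be only a modest nucleophile with no Lewis acid at hand, and that the methoxy group would lower the barrier only somewhat. The forecaster concluded that one bond would be partly made while the other would hardly have begun, and that the transition state would be central overall.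

Turning to the calculation, the path runs in one stage. Take the new carbon-carbon bond. The optimised structures have C2-C9 measuring 2.50 Å at the transition state and C2-C9 measuring 1.56 Å at the product end of the path. The blind forecast of 2.35 Å for C2-C9 at the transition state was 0.15 Å too short, which counts as a hit. The carbon-oxygen bond comes up next. The same structures have C7-O3 measuring 1.82 Å and C7-O3 measuring 1.37 Å at the product end of the path. The blind forecast of 1.85 Å for C7-O3 at the transition state was 0.03 Å too long, which counts as a hit.

Now for what it costs to bring the partners to that geometry. Energies are given in electronic energy at ωB97M-V/def2-TZVP//B3LYP-D3(BJ)/def2-SVP in the gas phase, unless something else is named, and a barrier is counted from the separated molecules. Split by partner, the 15.6 kcal/mol of electronic energy to distort partner A, the 4.1 kcal/mol of electronic energy to distort partner B and the electronic interaction energy of -12.2 kcal/mol between them add up to the barrier of 7.5 kcal/mol in electronic energy above the separated molecules at B3LYP-D3(BJ)/def2-SVP in the gas phase. A synthetic chemist also likes to look at the frontier orbitals of the separate molecules. Partner A has the HOMO of partner A at -6.2 eV at B3LYP-D3(BJ)/def2-SVP and the LUMO of partner A at -1.6 eV at B3LYP-D3(BJ)/def2-SVP. Partner B has the HOMO of partner B at -7.1 eV at B3LYP-D3(BJ)/def2-SVP and the LUMO of partner B at -0.8 eV at B3LYP-D3(BJ)/def2-SVP. The gap from the HOMO of partner A to the LUMO of partner B at B3LYP-D3(BJ)/def2-SVP, 5.3 eV, and the gap from the HOMO of partner B to the LUMO of partner A at B3LYP-D3(BJ)/def2-SVP, 5.5 eV, are about the same.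

What about the surrounding medium? Going from the gas phase to the SMD (solvation model based on density) continuum model of toluene at B3LYP-D3(BJ)/def2-SVP, in electronic energy, moves the barrier, counted from the separated molecules, by 0.3 kcal/mol, which counts as about the same. Going from the gas phase to the SMD (solvation model based on density) continuum model of acetonitrile at B3LYP-D3(BJ)/def2-SVP, in electronic energy, moves the barrier, counted from the separated molecules, by 0.3 kcal/mol, which counts as about the same. For the step as a whole, the calculation arrives at a -44.0 kcal/mol reaction energy in electronic energy between the separate, relaxed molecules of the two sides at ωB97M-V/def2-TZVP//B3LYP-D3(BJ)/def2-SVP in the gas phase.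

How high is the climb, then? The barrier in electronic energy above the separated molecules in the gas phase, always with the saddle point and the minima on both sides as optimised at B3LYP-D3(BJ)/def2-SVP, comes to 7.5 kcal/mol at B3LYP-D3(BJ)/def2-SVP, 6.6 kcal/mol at B3LYP-D3(BJ)/6-31G(d), 7.9 kcal/mol at PBE0-D3(BJ)/def2-TZVP, 13.9 kcal/mol at ωB97X-D/def2-TZVP and 12.8 kcal/mol at ωB97M-V/def2-TZVP. The blind forecast of 29.0 kcal/mol for the barrier in electronic energy above the separated molecules at ωB97M-V/def2-TZVP//B3LYP-D3(BJ)/def2-SVP in the gas phase was 16.2 kcal/mol too high.

The last question is the look of the transition state. Bond orders are Wiberg bond orders in the IAO basis, at B3LYP-D3(BJ)/def2-SVP. The two bonds being made show C2-C9 with a bond order of 0.19 at the transition state and C7-O3 with a bond order of 0.41. The two bonds drawn double in the partners show C2-C7 with a bond order of 1.40 and C9-O3 with a bond order of 1.51. C2-C9 has covered 20% of the way to its product bond order, and C7-O3 has covered 39% of the way to its product bond order. On average the two forming bonds stand at 30% of their change in bond order. The blind forecast that the transition state would be central does not hold: this is an early transition state.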